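Which bonds have to be made and broken in `CO/[CH:3]=[CH:8]/[CH:2]=[CH2:4].FC(F)[CH:9]=[O:1]>>CO[C@H:3]1[CH:8]=[CH:2][CH2:4][C@@H:9](C(F)F)[O:1]1`? Two bonds form: C4-C9 and C3-O1. Now look at the drawn double bonds. C9-O1 drops to a single bond. C4-C2 drops to a single bond, C8-C3 drops to a single bond, and C2-C8 rises to a double bond. What do you get? Count the ring atoms of the product: O1, C3, C8, C2, C4 and C9, six in all. C3 carries the methoxy group and C9 carries the difluoromethyl group.

As drawn, from left to right, this step is a hetero-Diels-Alder reaction of a diene with a heterodienophile.

Where do the geometries come from? The saddle point and the minima on both sides were optimised at B3LYP-D3(BJ)/def2-SVP, in gas phase. The transition state found there is endo, and its reacting atoms form a ring of six atoms. Every other level you meet today is a single point on those geometries. So what is open? How high is the barrier at each level, what is the reaction energy at each level, and how far apart do the levels lie for this one saddle point?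

You need one convention for the energies. Unless something else is named, barriers are counted from the separated molecules and given in electronic energy, in the gas phase, at B3LYP-D3(BJ)/def2-SVP.

How high is the barrier at the geometry's own level? The calculation gives a barrier that comes to 6.1 kcal/mol in electronic energy above the separated molecules at B3LYP-D3(BJ)/def2-SVP in the gas phase. Now take the single points, one after another. The opening one yields a barrier that comes to 10.0 kcal/mol in electronic energy above the separated molecules at M06-2X/6-311+G(d,p)//B3LYP-D3(BJ)/def2-SVP in the gas phase. With the same basis set you then meet a barrier that comes to 11.6 kcal/mol in electronic energy above the separated molecules at ωB97X-D/6-311+G(d,p)//B3LYP-D3(BJ)/def2-SVP in the gas phase. The same functional on another basis set brings a barrier that comes to 9.1 kcal/mol in electronic energy above the separated molecules at ωB97X-D/def2-SVP//B3LYP-D3(BJ)/def2-SVP in the gas phase. The remaining single point yields a barrier that comes to 12.0 kcal/mol in electronic energy above the separated molecules at ωB97M-V/def2-TZVP//B3LYP-D3(BJ)/def2-SVP in the gas phase.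

And the whole step, from the two separate molecules to the ring? Start again with the optimisation level, where the step shows a reaction energy of -33.2 kcal/mol in electronic energy between the separate, relaxed molecules of the two sides at B3LYP-D3(BJ)/def2-SVP in the gas phase. In the same order, you then find a reaction energy of -36.7 kcal/mol in electronic energy between the separate, relaxed molecules of the two sides at M06-2X/6-311+G(d,p)//B3LYP-D3(BJ)/def2-SVP in the gas phase. Next stands a reaction energy of -33.7 kcal/mol in electronic energy between the separate, relaxed molecules of the two sides at ωB97X-D/6-311+G(d,p)//B3LYP-D3(BJ)/def2-SVP in the gas phase. The third single point brings a reaction energy of -39.0 kcal/mol in electronic energy between the separate, relaxed molecules of the two sides at ωB97X-D/def2-SVP//B3LYP-D3(BJ)/def2-SVP in the gas phase. The remaining one yields a reaction energy of -35.3 kcal/mol in electronic energy between the separate, relaxed molecules of the two sides at ωB97M-V/def2-TZVP//B3LYP-D3(BJ)/def2-SVP in the gas phase.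

Now back to the barrier. How far does each single point lie from the geometry's own level? Keep the same order of levels as you read these off. Taking the opening single point, from B3LYP-D3(BJ)/def2-SVP to M06-2X/6-311+G(d,p)//B3LYP-D3(BJ)/def2-SVP the barrier, counted from the separated molecules, rises by 3.9 kcal/mol; both barriers are in electronic energy in the gas phase. Next, from B3LYP-D3(BJ)/def2-SVP to ωB97X-D/6-311+G(d,p)//B3LYP-D3(BJ)/def2-SVP the barrier, counted from the separated molecules, rises by 5.5 kcal/mol; both barriers are in electronic energy in the gas phase. For the third single point, from B3LYP-D3(BJ)/def2-SVP to ωB97X-D/def2-SVP//B3LYP-D3(BJ)/def2-SVP the barrier, counted from the separated molecules, rises by 3.0 kcal/mol; both barriers are in electronic energy in the gas phase. Finally, from B3LYP-D3(BJ)/def2-SVP to ωB97M-V/def2-TZVP//B3LYP-D3(BJ)/def2-SVP the barrier, counted from the separated molecules, rises by 5.9 kcal/mol; both barriers are in electronic energy in the gas phase.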